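`COC(=O)[C:8](C#N)=[N+:6]=[N-:7].COC(=O)[CH:1]=[CH2:3]`

Two bonds to make: C8-C3 forms and N7-C1 forms. C3-C1 drops to a single bond. C8-N6 drops to a single bond. No bond breaks outright. I write the step down to keep the atoms straight: `COC(=O)[C:8](C#N)=[N+:6]=[N-:7].COC(=O)[CH:1]=[CH2:3]>>COC(=O)[C@@:8]1(C#N)[N:6]=[N:7][C@@H:1](C(=O)OC)[CH2:3]1`. C8 carries the ester group and the cyano group, and it is joined to N6, which is joined to N7. C1 carries the other ester group. C3 is the methylene end. Read that way, C8, N6, N7, C1 and C3 make a ring of five atoms. Good, the connectivity is fixed. The step drawn here, read from left to right, is a 1,3-dipolar cycloaddition of a diazo compound to an alkene.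

Now the height. I want to ask two things, and I ask them plainly. How high does the saddle point stand above the two separated molecules? And is that one number, or does it move when the level of theory changes? I fix my convention before I quote anything: barriers are counted from the separated molecules; unless something else is named they are given in electronic energy, in the gas phase, at ωB97M-V/def2-TZVP//B3LYP-D3(BJ)/def2-SVP. For this saddle point, the calculation gives a barrier in electronic energy above the separated molecules at ωB97M-V/def2-TZVP//B3LYP-D3(BJ)/def2-SVP in the gas phase that comes to 16.8 kcal/mol. That is my starting number. Now I change one thing only: the way the energy is evaluated on the structures I already have. Side by side, keeping the structures of the saddle point and of the minima on both sides as B3LYP-D3(BJ)/def2-SVP gave them, the barrier in electronic energy above the separated molecules in the gas phase is 11.0 kcal/mol at B3LYP-D3(BJ)/def2-SVP, 9.6 kcal/mol at B3LYP-D3(BJ)/6-31G(d), 14.0 kcal/mol at PBE0-D3(BJ)/def2-TZVP, 17.1 kcal/mol at ωB97X-D/6-311+G(d,p) and 16.8 kcal/mol at ωB97M-V/def2-TZVP. That makes five numbers for one saddle point. Next I compare against the level that produced the geometries. I take the shifts one at a time. In electronic energy in the gas phase, the change from B3LYP-D3(BJ)/def2-SVP to B3LYP-D3(BJ)/6-31G(d)//B3LYP-D3(BJ)/def2-SVP lowers the barrier, counted from the separated molecules, by 1.4 kcal/mol. Next, in electronic energy in the gas phase, the change from B3LYP-D3(BJ)/def2-SVP to PBE0-D3(BJ)/def2-TZVP//B3LYP-D3(BJ)/def2-SVP raises the barrier, counted from the separated molecules, by 3.0 kcal/mol. Then, in electronic energy in the gas phase, the change from B3LYP-D3(BJ)/def2-SVP to ωB97X-D/6-311+G(d,p)//B3LYP-D3(BJ)/def2-SVP raises the barrier, counted from the separated molecules, by 6.1 kcal/mol.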